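`[NH:6]=[CH2:2].C[N:4]([OH:5])[CH2:9]C`

Two bonds have to be made, C2-C9 and N6-H5, and two have to be given up, C9-N4 and H5-O5. The partners are the small imine `[NH:6]=[CH2:2]` and the hydroxylamine `C[N:4]([OH:5])[CH2:9]C`. In the hydroxylamine N4 carries a methyl group, the ethyl group through C9, and the hydroxyl group of O5 and H5. In the products, `C[N:4]=[O:5]` and `C[CH2:9][CH2:2][NH2:6]`, the ethyl group sits on C2 and the former H5 sits on N6. Between the drawn structures N4-O5 rises to a double bond and C2-N6 drops to a single bond. The reacting atoms C2, N6, H5, O5, N4 and C9 close a ring of six atoms at the saddle point. What do the four distances in that ring look like? Which has come further there, the hydrogen handover or the handover of the carbon group?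

Bond orders (Wiberg, IAO basis) and IAO charges are ours, at B3LYP-D3(BJ)/def2-SVP on the geometries of the RGD1 data set. The saddle point and the energies are that set's own: electronic energies at B3LYP-D3/TZVP in the gas phase, each side as the set optimised it, each molecule on its own. The set assigned the saddle point to this reaction with a trained classifier, and it reports no path followed from it at a DFT level.

The optimised saddle point has 2.47 Å for C2-C9 and 1.06 Å for N6-H5 and 2.10 Å for C9-N4 and 1.60 Å for H5-O5 at the transition state. The bond orders turn these distances into shares of change. On the hydrogen side, H5-O5 has made 81% of its change in bond order, and N6-H5 has made 78% of its change in bond order. On the carbon side, C9-N4 has made 52% of its change in bond order, and C2-C9 has made 29% of its change in bond order. Setting the two new bonds against each other, N6-H5 is further along than C2-C9 at the transition state. For the two bonds that are given up, at the transition state, H5-O5 is further along than C9-N4. What about the two bonds that only change their order? The calculation shows N4-O5 with a bond order of 1.42 at the transition state and C2-N6 with a bond order of 1.47. Which side does the whole picture look like? Over all four, the four forming and breaking bonds have made 60% of their change in bond order on average, and this is a late transition state.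

How high is the climb? The computed energies give a barrier above the separate reactants that comes to 61.9 kcal/mol. How do the two sides compare? Between them lies a reaction energy of 1.4 kcal/mol. For the way back the calculation has a reverse barrier above the separate products that comes to 60.6 kcal/mol.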